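How high does this open chain have to climb before its oxygen closes onto carbon? Here is the step as drawn: `FC(F)(F)c1ccc([C:7]#[N+:1][N-:8][C:4](c2ccccc2)=[O:3])cc1>>FC(F)(F)c1ccc(-[c:7]2[o:3][c:4](-c3ccccc3)[n:8][n:1]2)cc1`.

The step drawn here, read from left to right, is a ring closure of an N-acyl nitrile imine to a 1,3,4-oxadiazole.

Start with the left side and walk along the chain. C7 carries the benzene ring with the trifluoromethyl group at its para position. C7 is drawn with a triple bond to N1, and N1 bears a formal plus charge. Next to it stands N8 with a formal minus charge. N8 is joined to C4, and C4 carries a plain phenyl group and a double bond to O3. The right side has no formal charges and holds a five-membered ring. Its ring atoms are C7, O3, C4, N8 and N1.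

Reading across the arrow, one bond forms, C7-O3, and no bond breaks. The rest of the change lies in how the electrons are shared around the new ring. C7-N1 starts as a drawn triple bond, C4-O3 starts as a drawn double bond, and N8-C4 starts as a drawn single bond. All three end as bonds of the ring.

This leaves several open questions. How close are the two ring-closing atoms at the top of the climb? How far has each of these bonds moved by then? What charge does the oxygen meet at C7 as it closes in?

For the bonds, by bond order is meant the Wiberg bond order in the IAO basis, by charge the IAO charge. At the top, the optimised structure has a C7-O3 distance of 2.31 Å at the transition state, and the finished ring has a C7-O3 distance of 1.36 Å at the product end of the path. The new bond shows a C7-O3 bond order of 0.21 at the transition state, and C7-O3 has covered 16% of the way to its product bond order. The old triple bond stands at a C7-N1 bond order of 2.19. On the other side of the chain, the calculation has a C4-O3 bond order of 1.60 and an N8-C4 bond order of 1.19.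

Now the two ends of the new bond. The carbon end holds 0.10 e on C7 at the reactant end of the path, beside 0.18 e on C7 at the transition state. The oxygen end holds -0.48 e on O3 at the reactant end of the path, beside -0.46 e on O3 at the transition state.

Where does this place the top of the climb? The transition state is early. The path runs in two stages through a single transition state, with no minimum between them.

That leaves the height, and a word on the energies. Here, unless something else is named, an energy here is an electronic energy at B3LYP-D3(BJ)/def2-SVP in the gas phase, and a barrier is counted from the reactant at its lowest located minimum. The calculation arrives at a barrier of 6.3 kcal/mol in electronic energy above the reactant at its lowest located minimum at B3LYP-D3(BJ)/def2-SVP in the gas phase. Where does the step end? The closed ring stands at a -32.9 kcal/mol reaction energy in electronic energy between the separate, relaxed molecules of the two sides at B3LYP-D3(BJ)/def2-SVP in the gas phase. B3LYP-D3(BJ)/def2-SVP puts this step's reaction energy too high: on the same geometries ωB97M-V/def2-TZVP gives -41.9 kcal/mol.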